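Notes to self on a formyl shift, starting from the drawn structures. The reactant is `C/[C:2](N)=[C:9](/C)[CH2:6][CH:8]=O`. C2 carries a methyl group and an amino group and is double-bonded to C9. C9 carries its own methyl group and the methylene carbon C6. C6 in turn holds the aldehyde carbon C8. The product is `C[C@@:2](N)([CH:8]=O)[C:9](C)=[CH2:6]`. There C8, still an aldehyde carbon, sits on C2, and C2 now has four different partners, so it is a stereocentre. C6 has turned into a terminal methylene end.

Bookkeeping of the bonds: C2-C8 forms. C6-C8 breaks. C6-C9 rises to a double bond. C2-C9 drops to a single bond. The formyl group thus travels across the three-carbon unit C6, C9, C2 while the double bond moves the other way. At the saddle point the reacting atoms C2, C9, C6 and C8 form a ring of four atoms.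

What I want to keep from this case: how high is the climb for such a shift, and how far does the number differ when other levels are put on the same set of optimised structures? The saddle point and the minima on both sides were optimised once; every other level is a single point on those structures.

Convention for everything below: the level is B3LYP-D3(BJ)/def2-SVP in the gas phase and the energies are given in electronic energy, unless something else is named; a barrier is counted from the minimum at the reactant end of the path.

For the geometry's own level the result is a barrier of 62.8 kcal/mol in electronic energy above the minimum at the reactant end of the path at B3LYP-D3(BJ)/def2-SVP in the gas phase. The matching energy change of the step is a reaction energy of 8.3 kcal/mol in electronic energy between the minima at the two ends of the path at B3LYP-D3(BJ)/def2-SVP in the gas phase.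

Next, the same functional and basis set with the dispersion term taken away. Here the calculation finds a barrier of 64.0 kcal/mol in electronic energy above the minimum at the reactant end of the path at B3LYP/def2-SVP//B3LYP-D3(BJ)/def2-SVP in the gas phase. Stated as a shift, at B3LYP-D3(BJ)/def2-SVP, in electronic energy, the D3(BJ) dispersion term lowers the barrier, counted from the minimum at the reactant end of the path, by 1.2 kcal/mol. Between the two ends this level has a reaction energy of 9.4 kcal/mol in electronic energy between the minima at the two ends of the path at B3LYP/def2-SVP//B3LYP-D3(BJ)/def2-SVP in the gas phase.

Now the two levels with the other basis set. What does the next one make of the barrier? The single points yield a barrier of 62.7 kcal/mol in electronic energy above the minimum at the reactant end of the path at M06-2X/def2-TZVP//B3LYP-D3(BJ)/def2-SVP in the gas phase. Against the geometry's own level, in electronic energy in the gas phase, the change from B3LYP-D3(BJ)/def2-SVP to M06-2X/def2-TZVP//B3LYP-D3(BJ)/def2-SVP moves the barrier, counted from the minimum at the reactant end of the path, by 0.0 kcal/mol, which counts as about the same. For the step as a whole it comes with a reaction energy of 6.6 kcal/mol in electronic energy between the minima at the two ends of the path at M06-2X/def2-TZVP//B3LYP-D3(BJ)/def2-SVP in the gas phase.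

The remaining level goes in the same way. Its energy change for the step is a reaction energy of 6.1 kcal/mol in electronic energy between the minima at the two ends of the path at ωB97M-V/def2-TZVP//B3LYP-D3(BJ)/def2-SVP in the gas phase. And for the climb to the saddle point it has a barrier of 63.8 kcal/mol in electronic energy above the minimum at the reactant end of the path at ωB97M-V/def2-TZVP//B3LYP-D3(BJ)/def2-SVP in the gas phase.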